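The acetyl(methyl)amino member: `COC(=O)[C:5]1=[C:9](N(C)C(C)=O)[N:4](C)[C:3](=[O:2])[C:6]1=[O:7]>>COC(=O)[C:5](/[C:9](N(C)C(C)=O)=[N:4]/C)=[C:6]=[O:7].[C-:3]#[O+:2]`

The 2-fluorophenyl member: `COC(=O)[C:5]1=[C:9](c2ccccc2F)[N:4](C)[C:3](=[O:2])[C:6]1=[O:7]>>COC(=O)[C:5](/[C:9](c1ccccc1F)=[N:4]/C)=[C:6]=[O:7].[C-:3]#[O+:2]`

The pair shown is made of two reactions of a single class: each time, from left to right as drawn, a loss of carbon monoxide from a pyrrole-2,3-dione to an imidoylketene.

Both reactions start from a five-membered ring with a methyl group on its nitrogen and a methyl ester group on one of its carbons. The ring runs through N4, C3, C6, C5 and C9; C3 carries O2, C6 carries O7, the ester group stands on C5, and a double bond joins C5 and C9. Each right-hand side holds two molecules: an open chain and carbon monoxide, which consists of C3 and O2. Two bonds break, N4-C3 and C3-C6, and this removes C3 from the ring and opens it. No two atoms are joined on the right-hand side that are unconnected on the left-hand side. Among the bonds that remain, N4-C9 rises to a double bond, C6-C5 rises to a double bond, C5-C9 drops to a single bond, and C3-O2 rises to a triple bond. The open chain thus ends in the ketene unit of C5, C6 and O7.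

The one group that is changed stands on C9: acetyl(methyl)amino in the acetyl(methyl)amino member, 2-fluorophenyl in the 2-fluorophenyl member. On the left-hand side, C9 is a ring atom whose bonds to N4 and C5 both change. Neither breaking bond touches C9, but its neighbour N4 is an end of N4-C3. On the right-hand side, the group stands on C9 of the open chain, between N4 and the ketene unit.

Which member has the lower, that is the more negative, reaction energy is said only for differences above 1.0 kcal/mol; the four numbers rest on the structures optimised at B3LYP-D3(BJ)/def2-SVP; the reaction energies compared are electronic ones, for the gas phase; a reaction energy is, for both members, the difference between the separate, relaxed molecules of the two sides, left-hand side subtracted from right-hand side.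

The acetyl(methyl)amino member's reaction energy at B3LYP-D3(BJ)/def2-SVP amounts to 37.0 kcal/mol, the 2-fluorophenyl member's to 39.1 kcal/mol: a difference of 2.1 kcal/mol, and the acetyl(methyl)amino member lies lower.

The acetyl(methyl)amino member has a reaction energy of 27.5 kcal/mol at ωB97M-V/def2-TZVP, the 2-fluorophenyl member one of 28.4 kcal/mol: too close to call, the difference being 0.9 kcal/mol.

Run the 2-fluorophenyl member's reaction forwards and the acetyl(methyl)amino member's backwards, on paper: the energy of that exchange is the 2-fluorophenyl member's reaction energy less the acetyl(methyl)amino member's.

Between B3LYP-D3(BJ)/def2-SVP and ωB97M-V/def2-TZVP the shifts in reaction energy are -9.5 kcal/mol for the acetyl(methyl)amino member, -10.7 kcal/mol for the 2-fluorophenyl member: the difference goes from +2.1 kcal/mol to +0.9 kcal/mol, a change of 1.2 kcal/mol.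

For 252 counted pairs from 158 reactions of the class, the median shift of a reaction energy is 10.5 kcal/mol in size, the median change of a difference 0.5 kcal/mol; eight in ten differences change by 0.9 kcal/mol or less; 196 pairs can be ranked at B3LYP-D3(BJ)/def2-SVP, and at ωB97M-V/def2-TZVP the ranking is unchanged in 180, reversed in none and lost, as too close, in 16; the pairs counted for the class include this pair.

If a further pair from the class is to be judged, the difference at ωB97M-V/def2-TZVP can be put equal to the one at B3LYP-D3(BJ)/def2-SVP, a rule that is off by 0.9 kcal/mol or less eight times out of ten; in 180 of the 196 ranked pairs the lower member stays the same; one reaction energy alone shifts by 10.5 kcal/mol in the median, at least double the 0.5 kcal/mol of a difference; agreement between the two settings is counted; the accuracy of either level is a separate matter.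

In this pair the difference changes by 1.2 kcal/mol, outside the rule's 0.9 kcal/mol; and a ranking is possible at B3LYP-D3(BJ)/def2-SVP (the acetyl(methyl)amino member lower) but not at ωB97M-V/def2-TZVP.

How often such an estimate holds was counted on some computed cases of the class; for further cases it may hold less often.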